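How high is the barrier for this ring to lose acetic acid in one elementary step? The step as drawn, left to right: `[C@H]1(O)[C@@H](O[C@H:5](COC(=O)c2cc3c(cc2)cccc3)[C@H:4]1[O:6][C:1](C)=[O:9])n1cnc2c1ncnc2N>>C[C:1](=[O:6])[OH:9].c12cc(ccc1cccc2)C(OC[C:5]1=[CH:4][C@@H](O)[C@H](n2c3c(c(ncn3)N)nc2)O1)=O`. In kind, the step is a loss of acetic acid from an acetate.

What has to change? O9-H5 forms, while O6-C4 and C5-H5 break. On the left, C1 carries the methyl group, the carbonyl oxygen O9 and the ester oxygen O6, and O6 sits on the ring carbon C4. C4 and C5 are neighbours in the ring. C5 bears H5, the ring oxygen and a methylene group that carries a second ester. The ring has five members, and it also holds a hydroxyl group and a nitrogen-bearing bicyclic base. On the right, C1-O9 becomes single, C1-O6 becomes double, and C4-C5 becomes double inside the ring.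

What must be known about the saddle point? Where does H5 stand between C5 and O9, and how far apart are O6 and C4? The reactant has O6-C4 measuring 1.44 Å at the path's start and a C5-H5 distance of 1.09 Å at the reactant end of the path. The saddle point shows 1.31 Å for O9-H5 and 2.02 Å for O6-C4 and 1.31 Å for C5-H5. The acid among the products carries O9-H5 at 0.99 Å in the path's last minimum.

Distances alone leave open how much bonding each pair shares. GFN2-xTB yielded the Wiberg bond orders. What does H5 share with its two partners, and what is left between O6 and C4? The saddle point has a bond order of 0.37 for O9-H5 at the transition state, a bond order of 0.42 for C5-H5 and a bond order of 0.30 for O6-C4. And the three bonds whose order shifts around C1 and in the ring? The computation yields a bond order of 1.43 for C1-O9, a bond order of 1.45 for C1-O6 and a bond order of 1.36 for C4-C5.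

Only now can the opening question be taken up. OrbMol v2 (a neural network potential) produced the energies and geometries. The potential approximates ωB97M-V/def2-TZVPD. A small network taught on like steps at the potential's target DFT level adjusted the electronic energies and left the geometries unchanged. Gas-phase free energy (low modes treated after Grimme, 298 K, 1 atm) is meant, measured from the starting minimum. For this step the calculation gives a barrier that comes to 46.6 kcal/mol. And where do the products lie? The step carries a 0.7 kcal/mol reaction energy, from the first minimum to the last, with the products still together as one complex. A single starting conformer lies behind the barrier. Not drawn is a hydrogen bond at the end, from the former H5 to a hydroxyl oxygen. A hydrogen bond that is not drawn joins a hydroxyl hydrogen to O6 at all three points. Thermal terms stem from the potential without the correction.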